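`O=[N+]([O-])c1ccc(-[n:4]2[c:8](=O)[o:6][c:7](-c3ccccc3)[n:9]2)cc1`

We start at N4, the one position that changes: the ring stays, the phenyl on C7 stays, and twelve groups are tried on that nitrogen, namely 4-nitrophenyl, acetoxymethyl, (methoxycarbonyl)methyl, 4-pyridyl, 4-bromophenyl, 4-chlorophenyl, 4-fluorophenyl, 3,5-difluorophenyl, 3-nitrophenyl, 2-furyl, 3-furyl and isobutyl. Let us draw one of them, `O=[N+]([O-])c1ccc(-[n:4]2[c:8](=O)[o:6][c:7](-c3ccccc3)[n:9]2)cc1`, and read the ring. N4, C8, O6, C7 and N9 make five atoms, C8 carries a carbonyl oxygen outside the ring, C7 carries the phenyl, and N9 is bonded to N4.

The whole reaction, for this member, is `O=[N+]([O-])c1ccc(-[n:4]2[c:8](=O)[o:6][c:7](-c3ccccc3)[n:9]2)cc1>>O=[C:8]=[O:6].O=[N+]([O-])c1ccc([N-:4][N+:9]#[C:7]c2ccccc2)cc1`. Every member does the same thing on the board. Two ring bonds break, C7-O6 and N4-C8. C8-O6 rises to a double bond, and C8 departs with O6 and its carbonyl oxygen as carbon dioxide. What stays behind is a chain, with a negative charge drawn on N4, a positive charge drawn on N9, and C7-N9 drawn as a triple bond.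

Now, where does the variation sit? The group stands directly on N4, one end of the breaking N4-C8 bond. C7-O6 lies across the ring from N4. As drawn, the twelve fall into three groups. Six carry a substituted phenyl ring: four of these have a single substituent para to N4, namely 4-nitrophenyl, 4-bromophenyl, 4-chlorophenyl and 4-fluorophenyl, while 3-nitrophenyl has its nitro group meta, and 3,5-difluorophenyl has a fluorine on both meta positions. Three carry a ring that holds a nitrogen or an oxygen: 4-pyridyl has its ring nitrogen opposite the carbon bound to N4, 2-furyl, `O=[c:8]1[o:6][c:7](-c2ccccc2)[n:9][n:4]1-c1ccco1`, has its ring oxygen next to that carbon, and 3-furyl, `O=[c:8]1[o:6][c:7](-c2ccccc2)[n:9][n:4]1-c1ccoc1`, has one carbon between the two. Three put a methylene carbon on N4: in acetoxymethyl, `CC(=O)OCn1nc(-c2ccccc2)oc1=O`, that carbon bears an oxygen, in (methoxycarbonyl)methyl, `COC(=O)Cn1nc(-c2ccccc2)oc1=O`, an ester carbon, and in isobutyl, `CC(C)Cn1nc(-c2ccccc2)oc1=O`, a carbon with two methyl groups.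

Two questions stand on the board. How high is the climb for each member? And which quantity changes from member to member along with it?

We need one convention for the energies: energies are given in electronic energy at ωB97M-V/def2-TZVP//B3LYP-D3(BJ)/def2-SVP in the gas phase, unless something else is named, and a barrier is counted from the minimum at the reactant end of the path. The lowest barrier in electronic energy above the minimum at the reactant end of the path at ωB97M-V/def2-TZVP//B3LYP-D3(BJ)/def2-SVP in the gas phase in the series is 56.7 kcal/mol, for the acetoxymethyl member. Beside `O=c1oc(-c2ccccc2)nn1-c1ccc([N+](=O)[O-])cc1` we write a barrier for the 4-nitrophenyl member of 58.8 kcal/mol in electronic energy above the minimum at the reactant end of the path at ωB97M-V/def2-TZVP//B3LYP-D3(BJ)/def2-SVP in the gas phase. Pairing the remaining members on the board, the barrier in electronic energy above the minimum at the reactant end of the path at ωB97M-V/def2-TZVP//B3LYP-D3(BJ)/def2-SVP in the gas phase for the 4-pyridyl member, 59.2 kcal/mol, is higher than that for the (methoxycarbonyl)methyl member, 57.9 kcal/mol. The next pair sets a phenyl ring beside a furyl ring: the barrier in electronic energy above the minimum at the reactant end of the path at ωB97M-V/def2-TZVP//B3LYP-D3(BJ)/def2-SVP in the gas phase for the 3-nitrophenyl member, 58.8 kcal/mol, and that for the 2-furyl member, 57.8 kcal/mol, are about the same. Then, side by side, the barrier in electronic energy above the minimum at the reactant end of the path at ωB97M-V/def2-TZVP//B3LYP-D3(BJ)/def2-SVP in the gas phase for the 3-furyl member, 60.3 kcal/mol, and that for the isobutyl member, 60.1 kcal/mol, are about the same. Bromine and chlorine in the para position come next: the barrier in electronic energy above the minimum at the reactant end of the path at ωB97M-V/def2-TZVP//B3LYP-D3(BJ)/def2-SVP in the gas phase for the 4-bromophenyl member, 60.0 kcal/mol, and that for the 4-chlorophenyl member, 60.1 kcal/mol, are about the same. Then the two fluorinated phenyl members: the barrier in electronic energy above the minimum at the reactant end of the path at ωB97M-V/def2-TZVP//B3LYP-D3(BJ)/def2-SVP in the gas phase for the 4-fluorophenyl member, 60.4 kcal/mol, and that for the 3,5-difluorophenyl member, 59.6 kcal/mol, are about the same. All twelve together cover a range of 3.7 kcal/mol between the lowest and the highest value of the barrier in electronic energy above the minimum at the reactant end of the path at ωB97M-V/def2-TZVP//B3LYP-D3(BJ)/def2-SVP in the gas phase in the series.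

We turn to the transition state, and to one further convention: by bond order is meant the Wiberg bond order in the IAO basis, at B3LYP-D3(BJ)/def2-SVP. Where on the path does the transition state stand? The transition state is late in all twelve members. Which of the two breaking bonds has come further? Take `O=[c:8]1[o:6][c:7](-c2ccccc2)[n:9][n:4]1-c1ccc([N+](=O)[O-])cc1` again. At the transition state of the 4-nitrophenyl member, N4-C8 is less advanced than C7-O6. In numbers, C7-O6 has covered 85% of the way to its product bond order at the transition state of the 4-nitrophenyl member, and N4-C8 has covered 56% of the way to its product bond order.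

Now the same question for acetoxymethyl, with its methylene carbon on N4. At the transition state of the acetoxymethyl member, N4-C8 is less advanced than C7-O6. In numbers, C7-O6 has covered 88% of the way to its product bond order at the transition state of the acetoxymethyl member, and N4-C8 has covered 45% of the way to its product bond order. The two furyl members differ only in the place of the ring oxygen, and for them we ask about N4-C8 alone: N4-C8 has covered 51% of the way to its product bond order at the transition state of the 2-furyl member, and N4-C8 has covered 50% of the way to its product bond order at the transition state of the 3-furyl member.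

Let us put the length of that bond on the board, for all twelve. In rising order of the length of N4-C8 at the transition state: the acetoxymethyl member, 1.65 Å, and the isobutyl member, 1.66 Å, and the (methoxycarbonyl)methyl member, 1.67 Å, about the same; the 3-furyl member, 1.71 Å, and the 2-furyl member, 1.73 Å, about the same; the 3-nitrophenyl member, 1.77 Å, and the 4-bromophenyl member, 1.77 Å, and the 4-chlorophenyl member, 1.77 Å, and the 4-fluorophenyl member, 1.77 Å, and the 3,5-difluorophenyl member, 1.78 Å, and the 4-pyridyl member, 1.78 Å, and the 4-nitrophenyl member, 1.80 Å, about the same.

Does the N4-C8 distance at the transition state go along with the barrier?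

Among the twelve members, in twenty of the twenty-six pairs that differ in both, the lower barrier in electronic energy above the minimum at the reactant end of the path at ωB97M-V/def2-TZVP//B3LYP-D3(BJ)/def2-SVP in the gas phase goes with the shorter N4-C8 distance at the transition state, in the other six with the longer; in eleven further pairs the barrier differs though that distance does not.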